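`C[C@@:5]1([CH:3]=O)[CH:7]=[CH:9][CH:8]=[C:1]1CC#N`

Notes to self on this one. C5 is the one saturated ring carbon, and it carries a methyl group and a formyl group, whose carbon is C3. Its ring neighbour C1 carries a cyanomethyl group and sits in a double bond to C8. The other ring neighbour of C5 is C7, double-bonded to C9, and C9 joins C8, which closes a ring of five carbons. The reaction as drawn: `C[C@@:5]1([CH:3]=O)[CH:7]=[CH:9][CH:8]=[C:1]1CC#N>>C[C:5]1=[CH:7][CH:9]=[CH:8][C@:1]1(CC#N)[CH:3]=O`. The step drawn here, read from left to right, is a [1,5]-sigmatropic shift of an acyl group around a cyclopentadiene ring.

C3 has to leave C5 and end up on C1, so C3-C1 forms and C3-C5 breaks. The ring bonds shift as well: C5-C7 rises to a double bond, C8-C9 rises to a double bond, C1-C8 drops to a single bond and C9-C7 drops to a single bond. C1 becomes the saturated carbon, holding the cyanomethyl and formyl groups, and C5 becomes an olefinic carbon with its methyl group.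

The forecaster reasoned that the carbonyl group could reach both C5 and C1 at once in a bridged arrangement. That should keep C3 bonded throughout the shift, and it should lower the barrier compared with migration of a simple alkyl group. The forecaster judged the two ring ends electronically similar and expected a step close to thermoneutral. The transition state should then sit roughly midway, with C3 bridging C1 and C5 at comparable distances. The two bonds should change in concert, and the path should pass over a single transition state in one stage with no intermediate.

One convention for everything below: energies are given in electronic energy at B3LYP-D3(BJ)/def2-SVP in the gas phase, unless something else is named, and a barrier is counted from the minimum at the reactant end of the path. Likewise, the bond orders are of Wiberg's kind, in the IAO basis and the charges are IAO charges.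

Take C3 with its two ring partners, C1 and C5: at 2% of the stretch of the path in which the bonds change the electronic energy at B3LYP-D3(BJ)/def2-SVP in the gas phase is 2.1 kcal/mol above the minimum at the reactant end of the path, with C3-C1 at 2.22 Å (bond order 0.10), C3-C5 at 1.58 Å (0.85).

Where does the transition state lie? The transition state comes at 45% of the stretch of the path in which the bonds change. The blind forecast that the transition state would be central holds: the two forming and breaking bonds have made 49% of their change in bond order at the transition state, on average: by that measure (under 40% early, over 60% late) it is central; where it lies on the way, in per cent of the stretch, is another measure.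

Bond by bond, C3-C1 is half changed at 47% of the stretch of the path in which the bonds change, and C3-C5 is half changed at 44% of that stretch. The blind forecast that the two bonds would change together along the path is left without a verdict here.

How high is the climb? The calculation gives a barrier in electronic energy above the minimum at the reactant end of the path at ωB97M-V/def2-TZVP//B3LYP-D3(BJ)/def2-SVP in the gas phase that comes to 13.1 kcal/mol. Right beside it stands a barrier in electronic energy above the minimum at the reactant end of the path at B3LYP-D3(BJ)/def2-SVP in the gas phase that comes to 12.2 kcal/mol. The blind forecast of 19.0 kcal/mol for the barrier in electronic energy above the minimum at the reactant end of the path at B3LYP-D3(BJ)/def2-SVP in the gas phase lies 6.8 kcal/mol over the calculated value.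

As for the shape of the path, the blind forecast that the path would run in one stage holds: the path runs in one stage.

Back to C3-C1 and C3-C5: at 99% of the stretch of the path in which the bonds change the electronic energy at B3LYP-D3(BJ)/def2-SVP in the gas phase is 0.1 kcal/mol above the minimum at the reactant end of the path, with C3-C1 at 1.57 Å (bond order 0.86), C3-C5 at 2.26 Å (0.09). The point at 99% of that stretch is not the path's end: its energy stands 2.4 kcal/mol above the minimum at the product end of the path. The calculation finds a reaction energy in electronic energy between the minima at the two ends of the path at B3LYP-D3(BJ)/def2-SVP in the gas phase that comes to -2.3 kcal/mol.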